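The question is which bonds change in the step `C[C@H:7]1[CH:1]=[C:8](C2CCCC2)[CH2:2][S:9]1(=O)=O>>C/[CH:7]=[CH:1]\[C:8](C1CCCC1)=[CH2:2].O=[S:9]=O`, between which labelled atoms, and what each reacting atom bears on either side of the arrow. On C7 sit a methyl group and one hydrogen, and this carbon is the stereocentre of the drawing. C1 bears one hydrogen and C8 bears a cyclopentyl group, and a double bond joins these two atoms. C2 is a methylene carbon with two hydrogens. S9 bears two doubly bonded oxygens, and its two bonds to carbon go to C7 and C2. These five atoms make up the five-membered ring of the reactant `C[C@H:7]1[CH:1]=[C:8](C2CCCC2)[CH2:2][S:9]1(=O)=O`, and the cyclopentyl group stands outside that ring as a substituent on C8.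

As drawn, from left to right, this step is a cheletropic loss of sulfur dioxide from a 3-sulfolene to a diene.

Two bonds break: C7-S9 and C2-S9 are the two links that hold S9 in the ring. Three carbon-carbon bonds change their order. C7-C1 rises to a double bond, C8-C2 rises to a double bond, and C1-C8 drops to a single bond. The diene `[CH2:2]=[C:8](/[CH:1]=[CH:7]\C)C1CCCC1` is an open chain of the four carbons C7, C1, C8 and C2, with its two new double bonds joined through C1-C8. C7 now bears the methyl group and one hydrogen and is a stereocentre no longer, and the C7-C1 double bond is drawn with the methyl group and C8 cis. C2 is now a methylene end, doubly bonded to C8, which still carries the cyclopentyl group. S9 leaves with its two oxygens as the separate molecule `O=S=O`.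

On geometries from B3LYP-D3(BJ)/def2-SVP throughout: electronic energies in the gas phase, with barriers from the reactant at its lowest located minimum. From B3LYP/def2-SVP to B3LYP-D3(BJ)/def2-SVP this step's barrier goes from 25.0 kcal/mol to 23.6 kcal/mol: by -1.4 kcal/mol. The class's own record, 477 steps computed alike: a median move of 0.0 kcal/mol, eight of ten from -1.0 kcal/mol to +1.1 kcal/mol: this step lies under the lower end of that span. Between B3LYP/def2-SVP and B3LYP-D3(BJ)/def2-SVP the class's median move is small, 0.0 kcal/mol: on a next step of this class computed alike it is the allowance that counts: 1.1 kcal/mol around the barrier at B3LYP/def2-SVP with the median added, as in eight of ten or more of these steps. On this step itself 25.0 kcal/mol with the median added gives 25.0 kcal/mol, 1.4 kcal/mol from the 23.6 kcal/mol at B3LYP-D3(BJ)/def2-SVP: outside that allowance. With the geometries unchanged, a better level, ωB97M-V/def2-TZVP, gives this step a barrier of 39.4 kcal/mol.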